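`N/[C:7]([CH:3]=O)=[C:2](\N)[CH:5]=O`

The ring of four atoms in which the bonds change, C2, C7, C3 and C5, belongs to the saddle point of `N/[C:7]([CH:3]=O)=[C:2](\N)[CH:5]=O>>N[C:7]#[C:2]N.O=[CH:3][CH:5]=O`. A class here gathers steps in which the same bonds change; in this step a carbon-carbon bond forms, two carbon-carbon bonds break and a carbon-carbon double bond becomes a triple bond; its fellow members are steps that start from one molecule, from a public data set, recomputed here. The sorting looks at the changing bonds and at which of them share an atom, at nothing beyond in the molecule; the members hold up to 10 non-hydrogen atoms.

The reactant is a dialdehyde built on one carbon-carbon double bond, C2-C7. C7 holds an amino group and the formyl carbon C3, and C2 holds an amino group and the formyl carbon C5. The drawing places the two amino groups cis across the double bond and the two formyl groups cis on its other side. The four carbons make up an open chain, C3, C7, C2, C5, with C3 and C5 at its ends. Each of these two end atoms is bonded to one hydrogen and one doubly bound oxygen. In the step, C7-C3 breaks and C2-C5 breaks, and the new bond C3-C5 joins the two formyl carbons. C2-C7 rises to a triple bond. One molecule gives two: an ethyne whose carbons C2 and C7 each bear one amino group, and glyoxal, whose carbons C3 and C5 each bear one hydrogen and one doubly bound oxygen.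

In this class one molecule passes through the saddle point; level, geometries and harmonic frequencies: B3LYP-D3(BJ)/def2-SVP; an ideal gas, 298.15 K, 1 atm; barriers count from the minimum at the reactant end of the path. A free energy of activation holds more than the electronic barrier: the changes in zero-point energy and thermal enthalpy, and the entropy change times minus the temperature. The electronic barrier of this step, 93.6 kcal/mol, becomes 90.1 kcal/mol in free energy: the correction amounts to -3.5 kcal/mol. By itself the entropy term is -0.6 kcal/mol: on one molecule's way to the saddle point, translation and nearly all rotation stay as they were. -3.0 kcal/mol is the median correction over 52 of the class's steps, and -4.0 kcal/mol to -2.1 kcal/mol holds four in five of them; the step told here lies inside that range. On a further step of the class take 3.0 kcal/mol off the electronic barrier and keep a margin of 1.0 kcal/mol: that held in at least four of five counted steps. Applied here the rule yields 90.6 kcal/mol, the calculation 90.1 kcal/mol; that leaves 0.5 kcal/mol, which is inside the margin.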